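`c1ccc(O[C:1]([CH:3]=[C:6]=[O:7])=[O:4])cc1.CO[C:10]#[CH:9]>>CO[c:10]1[o:4][c:1](Oc2ccccc2)[cH:3][c:6](=[O:7])[cH:9]1`

`Fc1c(F)c(F)c([C:1]([CH:3]=[C:6]=[O:7])=[O:4])c(F)c1F.CO[C:10]#[CH:9]>>CO[c:10]1[o:4][c:1](-c2c(F)c(F)c(F)c(F)c2F)[cH:3][c:6](=[O:7])[cH:9]1`

One class holds both reactions shown: taken from left to right as drawn, either one is a [4+2] cycloaddition of an alpha-oxoketene with an alkyne to a 4H-pyran-4-one.

One group separates the two drawings, the group on C1: the phenoxy member has a phenoxy group there, tied to C1 through its oxygen, and the pentafluorophenyl member has a pentafluorophenyl ring, tied to C1 through a ring carbon. On the left-hand side of each reaction stand two molecules. One is the alpha-oxoketene, with O4 double-bonded to C1, C1 joined to C3, C3 double-bonded to C6, and O7 double-bonded to C6. The other is the alkyne, with a triple bond between C9 and C10, a methoxy group on C10 and a hydrogen on C9. On the right-hand side stands one molecule with a six-membered ring. That ring runs from O4 through C1, C3, C6 and C9 to C10 and closes back on O4, with O7 outside it on C6. In both members two bonds form, O4-C10 and C6-C9, and the drawing loses no bond outright. Among the bonds already there, O4-C1 drops to a single bond, C3-C6 drops to a single bond, C10-C9 drops to a double bond, and C1-C3 rises to a double bond. The changed group sits on C1 on each side of each reaction, right on an atom whose bonds change, and C1 is next to O4, one end of the new bond O4-C10.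

Two reaction energies within 1.0 kcal/mol of each other are too close to call; otherwise the more negative one is named as the lower; what is compared throughout is the electronic reaction energy at B3LYP-D3(BJ)/def2-SVP; the four numbers rest on the structures optimised in the gas phase; a reaction energy is, for both members, the difference between the separate, relaxed molecules of the two sides, left-hand side subtracted from right-hand side.

The phenoxy member has a reaction energy of -60.6 kcal/mol in the gas phase, the pentafluorophenyl member one of -75.9 kcal/mol; the pentafluorophenyl member's reaction energy is the lower of the two, by 15.3 kcal/mol.

The phenoxy member's reaction energy in a conductor-like polarizable continuum model of acetonitrile amounts to -61.0 kcal/mol, the pentafluorophenyl member's to -75.6 kcal/mol; the pentafluorophenyl member's reaction energy is the lower of the two, by 14.6 kcal/mol.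

On paper, the pentafluorophenyl member's reaction forwards and the phenoxy member's backwards add up to an exchange, whose energy is the pentafluorophenyl member's reaction energy less the phenoxy member's.

As the medium changes, the phenoxy member's reaction energy shifts by -0.4 kcal/mol, the pentafluorophenyl member's by +0.3 kcal/mol; with its sign, the difference is -15.3 kcal/mol before and -14.6 kcal/mol after the change, 0.7 kcal/mol apart.

Within the class (333 counted pairs from 229 reactions), a pair's difference changes by a median of 0.4 kcal/mol, against 0.9 kcal/mol for a reaction energy alone, both as sizes; in eight pairs out of ten the change is 1.1 kcal/mol or less; a lower member is named in the gas phase in 217 pairs; in the conductor-like model of acetonitrile that member stays lower in 196, gives way in 1, and the call is too close in 20; that count includes this pair.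

On a further pair from this class, no correction is applied: the difference in the gas phase is taken over in the conductor-like model of acetonitrile, and eight times out of ten that misses by 1.1 kcal/mol or less; the lower member stays the lower in 196 of 217 pairs that can be ranked; one reaction energy alone shifts by 0.9 kcal/mol in the median, at least double the 0.4 kcal/mol of a difference; agreement between the two settings is counted; the accuracy of the continuum model is a separate matter.

Held against that rule, this pair's difference changes by 0.7 kcal/mol, within the rule's 1.1 kcal/mol; the pentafluorophenyl member stays the lower member, in the gas phase and in the conductor-like model of acetonitrile.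

How often such an estimate holds was counted on some computed cases of the class; for further cases it may hold less often.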